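`CC(=O)N1[CH2:9][CH:5]=[C:6]([Si](C)(C)C)[CH2:4]1>>CC(=O)n1[cH:9][cH:5][c:6]([Si](C)(C)C)[cH:4]1.[H][H]`

`CC(=O)N1[CH2:9][CH:5]=[C:6](C)[CH2:4]1>>CC(=O)n1[cH:9][cH:5][c:6](C)[cH:4]1.[H][H]`

As drawn, from left to right, either reaction is a loss of dihydrogen from a five-membered ring (a 1,4-elimination across the ring).

One change between the two structures: the group on C6 is trimethylsilyl in the trimethylsilyl member and methyl in the methyl member. Everything else is drawn alike. Each reactant is a dihydropyrrole: a five-membered ring of the nitrogen, C9, C5, C6 and C4, with an acetyl group on the nitrogen and a double bond between C5 and C6. C9 and C4 are the two ring methylene carbons, both bonded to the nitrogen; H9 sits on C9 and H4 on C4. The bond changes are common to both members. The H9-H4 bond forms, and the H9-C9 and C4-H4 bonds break. In the ring, C5-C6 drops to a single bond, while C9-C5 and C6-C4 each rise to a double bond. The changed group stays on C6 from reactant to product. C6 is bonded to neither departing hydrogen, but it stands directly next to C4, the carbon that gives up H4, and two bonds from C9 by way of C5. Each member gives dihydrogen and a pyrrole that keeps the acetyl group on nitrogen and its own group on C6.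

At 1.0 kcal/mol or less a gap counts as too close to call; every barrier below is an electronic energy at B3LYP-D3(BJ)/def2-SVP; both media use one set of geometries, optimised in the gas phase; the two barriers have the same kind of zero: the reactant at its lowest located minimum.

In the gas phase, the trimethylsilyl member has a barrier of 57.1 kcal/mol and the methyl member one of 58.6 kcal/mol, a gap of 1.5 kcal/mol with the trimethylsilyl member as the lower.

In a conductor-like polarizable continuum model of toluene the calculation gives 57.6 kcal/mol for the trimethylsilyl member and 59.1 kcal/mol for the methyl member; between the two lies a gap of 1.5 kcal/mol, the trimethylsilyl member being the lower.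

From the gas phase to the conductor-like model of toluene the trimethylsilyl member's barrier moves by +0.5 kcal/mol and the methyl member's by +0.5 kcal/mol; the gap, the methyl member's barrier less the trimethylsilyl member's, stays at +1.5 kcal/mol: unchanged to the tenth.

For the 213 pairs counted in this class, which 178 reactions make up, barriers move by 0.4 kcal/mol in the median, gaps by 0.1 kcal/mol, each taken without its sign; in eight of ten pairs the gap moves by 0.1 kcal/mol at most; 60 of the pairs have a gap that is called in the gas phase: in the conductor-like model of toluene the order is kept in 53 of these, turned round in none and too close to call in 7; this pair is one of those counted.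

For a further pair of this class, the gap in the gas phase stands for the gap in the conductor-like model of toluene, give or take 0.1 kcal/mol in eight cases of ten; against a gap's 0.1 kcal/mol, a barrier's own median move is 0.4 kcal/mol: twice as much or more; these numbers leave aside how near the continuum model comes to the truth.

For this pair the gap's move is 0.0 kcal/mol: within the 0.1 kcal/mol that covers eight cases of ten; the trimethylsilyl member has the lower barrier in the gas phase and in the conductor-like model of toluene alike: the order holds.

How often such an estimate holds was counted on some computed cases of the class; for further cases it may hold less often.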